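What is the barrier of the step `CCN(CC)c1ccc(/C=N/Nc2nonc2N)[c:4]([O-:3])c1.[CH3:7][Br:2]>>CCN(CC)c1ccc(/C=N/Nc2nonc2N)[c:4]([O:3][CH3:7])c1.[Br-:2]`, and what lengths do O3-C7 and C7-Br2 have at its transition state?

The forecaster pictured O3 attacking C7 from the back, and it expected bromide to leave from the opposite side. The forecaster reasoned that a methyl carbon would offer almost no obstruction to this approach. The forecaster assumed that the side chain beside O3 would hinder the approach only slightly. The forecaster reasoned that the negative charge on O3 would spread into the ring, the imine and the oxadiazole ring (the last a mistake, as resonance carries the charge no further than the imine nitrogen), and that this oxygen would be less basic than a simple phenoxide. The forecaster argued that the reduced charge on oxygen should raise the barrier, and that losing this spread of charge in the ether should add to it. The forecaster expected bromide to be a good leaving group, and it reasoned that the gain of a carbon-oxygen bond would work against those two costs. The forecaster concluded that these opposing terms would set the barrier. The forecaster inferred a stretched C7-Br2 bond at the transition state, and it expected O3-C7 to stand well above its final length there.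

As drawn, from left to right, this step is a displacement of halide from an alkyl halide by an aryloxide.

In the reactants O3 bears the formal negative charge and is bonded to the ring carbon C4, while C7 is the methyl carbon bonded to Br2. In the product O3 is bonded to both C4 and C7, and Br2 is a bromide ion. As drawn, O3-C7 forms and C7-Br2 breaks.

Now the calculation. The level is OrbMol v2 in the gas phase, the energies are given in electronic energy and a barrier is counted from the complex of the two partners, unless something else is named. No DFT was run here: OrbMol v2 is a neural network potential fitted to ωB97M-V/def2-TZVPD data; only one starting conformer was followed.

For this step the calculation gives a 12.1 kcal/mol barrier; the blind forecast of 14.0 kcal/mol for the barrier turned out 1.9 kcal/mol too high, which counts as a hit.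

Next come the bonds around the reacting atoms. By bond order is meant the Wiberg bond order from GFN2-xTB, by charge the GFN2-xTB charge, on the potential's geometries. The saddle point has O3-C7 with a bond order of 0.35 at the transition state, C7-Br2 with a bond order of 0.56 and C4-O3 with a bond order of 1.34.

Geometry answers the second half of the question. The product has O3-C7 measuring 1.43 Å at the product end of the path, whereas the optimised saddle point has O3-C7 measuring 2.01 Å at the transition state. The forecast of 2.03 Å for O3-C7 turned out 0.02 Å too long, which counts as a hit.

The bond to bromine remains. The reactants have C7-Br2 measuring 1.96 Å at the reactant end of the path, whereas the optimised saddle point has C7-Br2 measuring 2.36 Å at the transition state. The forecast of 2.30 Å for C7-Br2 turned out 0.06 Å too short, which counts as a hit.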